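The methoxy member, `CC[C:5](=[O:3])/[CH:8]=[C:7](/C)[O:9][C:6](=O)OC>>CC/[C:5]([O:3][C:6](=O)OC)=[CH:8]/[C:7](C)=[O:9]`, and the ethylthio member, `CCS[C:6](=O)[O:9]/[C:7](C)=[CH:8]\[C:5](CC)=[O:3]>>CCS[C:6](=O)[O:3]/[C:5](CC)=[CH:8]\[C:7](C)=[O:9]`, form the case under discussion.

As drawn, from left to right, either reaction is a 1,5-shift of an acyl group between the two oxygens of an enol ester of a 1,3-dicarbonyl compound.

One group separates the two structures: the methoxy member carries a methoxy group on C6, and the ethylthio member carries an ethylthio group there. The remaining atoms are common to both. In each reactant, C5 bears an ethyl group and is doubly bonded to the ketone oxygen O3. C5 is joined to C8, which bears one hydrogen and is doubly bonded to C7. C7 carries a methyl group and the enol oxygen O9, and O9 is bonded to the acyl carbon C6, which also bears a carbonyl oxygen. In both reactions O3-C6 forms and O9-C6 breaks. Along the chain between the two oxygens, C5-C8 rises to a double bond, C7-O9 rises to a double bond, O3-C5 drops to a single bond and C8-C7 drops to a single bond. The changed group is attached to C6, the one atom common to O3-C6 and O9-C6, and it stays bonded there in reactant and product alike. Each product is an isomer of its reactant and is again an enol ester: the acyl carbon C6 now stands on O3, attached to the enol carbon C5 with its ethyl group, while C7, with its methyl group, is a ketone carbon doubly bonded to O9.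

Gaps of 1.0 kcal/mol or less are left uncalled; each structure is the one optimised at B3LYP-D3(BJ)/def2-SVP, whatever the level of its energy; the kind of energy and the medium stay the same throughout: electronic energy, in the gas phase; the zero of both barriers is the reactant at its lowest located minimum.

At B3LYP/def2-SVP, the methoxy member has a barrier of 17.7 kcal/mol and the ethylthio member one of 18.4 kcal/mol; at 0.7 kcal/mol apart the two are too close to call.

The barriers at B3LYP-D3(BJ)/def2-SVP are 17.1 kcal/mol for the methoxy member and 18.8 kcal/mol for the ethylthio member; the gap is 1.7 kcal/mol, and the lower barrier is the methoxy member's.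

From B3LYP/def2-SVP to B3LYP-D3(BJ)/def2-SVP the methoxy member's barrier moves by -0.6 kcal/mol and the ethylthio member's by +0.4 kcal/mol; the gap between the two, counted as the ethylthio member's barrier less the methoxy member's, changes from +0.7 kcal/mol to +1.7 kcal/mol, by 1.0 kcal/mol.

Across 311 counted pairs of 235 reactions in this class, a single barrier moves by a median of 0.6 kcal/mol, the gap of a pair by a median of 0.2 kcal/mol, signs left aside; eight of ten gaps keep within 1.0 kcal/mol; where the gap is called at B3LYP/def2-SVP, in 179 pairs, the order holds at B3LYP-D3(BJ)/def2-SVP in 159, turns in none and is too close to call in 20; this pair is among those counted.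

With a further pair of the class in view, the gap at B3LYP/def2-SVP carries over to B3LYP-D3(BJ)/def2-SVP as it is, within 1.0 kcal/mol in eight cases of ten; against a gap's 0.2 kcal/mol, a barrier's own median move is 0.6 kcal/mol: twice as much or more; these numbers are on the change of level alone, not on how true either level is.

Worked on this pair: a move of 1.0 kcal/mol, within the 1.0 kcal/mol that eight of ten keep; too close to call at B3LYP/def2-SVP, the pair's order is called at B3LYP-D3(BJ)/def2-SVP: the methoxy member has the lower barrier.

How often such an estimate holds was counted on some computed cases of the class; for further cases it may hold less often.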